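`C[Si-:2](C)[S@H+:6]CCc1ccc(Br)cc1>>C[SiH:2](C)[S:6]CCc1ccc(Br)cc1`

`C[Si-:2](C)[S@@H+:6]CCc1cc(F)cc(F)c1>>C[SiH:2](C)[S:6]CCc1cc(F)cc(F)c1`

Each of the two reactions drawn here, read from left to right, is a shift of a hydrogen from sulfur to silicon in the Lewis adduct of a silylene with a single thiol molecule, the second half of the insertion into the S-H bond, computed in the gas phase.

The 4-bromophenyl member and the 3,5-difluorophenyl member differ by a single change on the aromatic ring: the 4-bromophenyl member has one bromine atom on the ring carbon para to the side chain, and the 3,5-difluorophenyl member has a fluorine atom on each of the two ring carbons meta to that chain. The rest of the drawing is common to both. Each reactant has a silicon atom, Si2, that bears two methyl groups and a formal negative charge and is bonded to a sulfur atom, S6, with a formal positive charge. S6 also carries H6 and a two-carbon chain that ends at the ring. In both reactions S6-H6 breaks and Si2-H6 forms. Si2 and S6 are joined by a bond in the drawn reactant and in the drawn product. The changed halogen substituents stand away from the reacting atoms: two methylene groups and the ring lie between S6 and each halogen. Each product is neutral as drawn: Si2 bears two methyl groups, the former H6 and S6, and S6 is a thioether sulfur linking Si2 to the chain.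

Each structure is the one optimised at B3LYP-D3(BJ)/def2-SVP, whatever the level of its energy; all barriers here are electronic energies in the gas phase; a barrier means, for both members, the height above the reactant at its lowest located minimum; a gap is called only where it is larger than 1.0 kcal/mol.

For the 4-bromophenyl member the barrier at B3LYP/def2-SVP is 8.3 kcal/mol, for the 3,5-difluorophenyl member it is 11.1 kcal/mol; the gap is 2.8 kcal/mol, and the lower barrier is the 4-bromophenyl member's.

At B3LYP-D3(BJ)/def2-SVP the calculation gives 9.2 kcal/mol for the 4-bromophenyl member and 8.4 kcal/mol for the 3,5-difluorophenyl member, a gap of 0.8 kcal/mol: too close to call.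

The barriers move by +0.9 kcal/mol for the 4-bromophenyl member and by -2.7 kcal/mol for the 3,5-difluorophenyl member between B3LYP/def2-SVP and B3LYP-D3(BJ)/def2-SVP; taken as the 3,5-difluorophenyl member's barrier less the 4-bromophenyl member's, the gap is +2.8 kcal/mol at B3LYP/def2-SVP and -0.8 kcal/mol at B3LYP-D3(BJ)/def2-SVP, a move of 3.6 kcal/mol.

Taking the counted pairs of the class together, 157 pairs of 136 reactions, 0.8 kcal/mol is the median size of a barrier's move and 0.8 kcal/mol that of a gap's; eight of ten gaps move by 2.2 kcal/mol or less; the order that is called at B3LYP/def2-SVP, in 72 pairs, stands at B3LYP-D3(BJ)/def2-SVP in 31, is turned round in 7 and is too close to call in 34; this pair is among those counted.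

Turning to a further pair of the class, take the gap at B3LYP/def2-SVP as the estimate of the gap at B3LYP-D3(BJ)/def2-SVP, usually to within 2.2 kcal/mol; a barrier's own median move, 0.8 kcal/mol, does not exceed a gap's 0.8 kcal/mol; these numbers are on the change of level alone, not on how true either level is.

Here the gap moves by 3.6 kcal/mol, which is beyond the allowance of 2.2 kcal/mol; the order of the two is called at B3LYP/def2-SVP and too close to call at B3LYP-D3(BJ)/def2-SVP.

How often such an estimate holds was counted on some computed cases of the class; for further cases it may hold less often.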